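The forecaster could see the drawn structures, the bonds that change, and the method and medium to be used. It could see no energy, no length and no bond order from the calculation.

The starting material is `C=[C:4]=[CH:9][C:1](=[C:5]=[NH:3])[N:7](C)N`. C1 carries three things: the allene arm through C9 and C4, the cumulated arm through C5 to N3, and the methylhydrazino nitrogen N7. The product is `[H]/[N:3]=[C:5](/[C:1]1=[CH:9][C:4]1=C)[N:7](C)N`. A three-membered ring of C1, C9 and C4 has appeared, and N7 now sits on C5. On the drawing, N7-C5 forms, C1-C4 forms, and N7-C1 breaks, all in the same step.

The forecaster reasoned that C5 would be the carbon open to attack and that the lone pair on N7 would reach for it. It pictured a three-centre arrangement over C1, C5 and N7, with N7 expected to let go of C1 only as that contact built up. The forecaster thought that C1 would then take on carbene character and would close onto C4. It judged both a nitrogen shift between neighbouring carbons and the making of the small ring to be demanding. The forecaster argued that the cost should be softened by the reactivity of C5 and by the amidine-type conjugation expected in the product. Since bond making to C5 was thought to run ahead of the other two changes, the forecaster concluded that the transition state should lie near the middle of the path. There, N7-C1 was expected to be clearly stretched, and C1-C4 was expected to be still long with the ring only partly made.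

Now the optimised saddle point, starting with the ring closure. The ring bond appears as C1-C4 at 1.51 Å at the transition state, to be set beside C1-C4 at 1.45 Å at the product end of the path. On this distance, the blind forecast of 2.10 Å for C1-C4 at the transition state is 0.59 Å longer than the calculated value.

The bond that nitrogen has to give up comes next. It starts as N7-C1 at 1.43 Å at the reactant end of the path, and the saddle point has N7-C1 at 1.51 Å at the transition state. The forecast of 1.88 Å for N7-C1 is 0.37 Å longer than the calculated value. The new contact of nitrogen shows up as N7-C5 at 1.80 Å, against N7-C5 at 1.38 Å at the product end of the path.

Lengths alone do not tell how far each bond has come. For that, bond orders are Wiberg bond orders in the IAO basis and charges are IAO charges, at B3LYP-D3(BJ)/def2-SVP. For the ring closure, C1-C4 stands at 82% of its change in bond order at the transition state. For the two bonds to nitrogen, N7-C5 stands at 42% of its change in bond order, and N7-C1 stands at 21% of its change in bond order. In the same analysis, at the transition state, N7-C5 is less advanced than C1-C4, and at the transition state, N7-C1 is less advanced than C1-C4. The forecaster's guess that bond making to C5 would run ahead of the ring closure does not hold. Averaged, the three forming and breaking bonds have made 48% of their change in bond order on average at the transition state, and the calculation assigns a synchronicity of 0.65 at the transition state. As to where the saddle point lies along the path, the blind forecast that the transition state would be central holds: the transition state is central.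

What remains is the cost. As a convention, energies are given in electronic energy at M06-2X/def2-TZVP//B3LYP-D3(BJ)/def2-SVP in the gas phase, unless something else is named, and a barrier is counted from the minimum at the reactant end of the path. The two ends of the path are separated by a reaction energy of -1.6 kcal/mol in electronic energy between the minima at the two ends of the path at M06-2X/def2-TZVP//B3LYP-D3(BJ)/def2-SVP in the gas phase. For the climb, on the geometries optimised at B3LYP-D3(BJ)/def2-SVP, the saddle point's and those of the minima on both sides, the barrier in electronic energy above the minimum at the reactant end of the path in the gas phase comes to 60.6 kcal/mol at B3LYP-D3(BJ)/def2-SVP, 62.7 kcal/mol at ωB97M-V/def2-TZVP and 60.1 kcal/mol at M06-2X/def2-TZVP. On that height, the blind forecast of 33.0 kcal/mol for the barrier in electronic energy above the minimum at the reactant end of the path at M06-2X/def2-TZVP//B3LYP-D3(BJ)/def2-SVP in the gas phase lies 27.1 kcal/mol under the calculated value.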